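A: The part that moves in all of these structures is a single bond joining a pair of aromatic rings.

B: Each shows the passage of two joined aromatic rings through one plane.

A: All the numbers we will use have one origin.

B: Name it for me.

A: OrbMol v2 (a neural network potential) provided both geometries and energies.

B: Let us begin with case A: `[CH3:5][c:8]1cc[s:3][c:7]1-[c:4]1[c:9]([N:6]2CCC3(CCNC3=O)CC2)c(cn[cH:2]1)Cl`. Here C7-C4 joins a thiophene ring to a pyridine ring. The pyridine ring also carries a chlorine atom, and N6 belongs to a piperidine ring, which shares a spiro carbon with a lactam ring.

A: Of the four atoms beside the axis of case A, C8 bears a methyl group, S3 is bare, C9 bears a nitrogen substituent and C2 bears a hydrogen. In the flat form of case A C8 lines up with C2, and S3 with C9. A turn about C9-N6 of case A comes with the motion.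

B: Next comes case B: `c1(NC(N(CC(=O)[NH:11][c:16]2c(C(C)(C)C)c[n:14][n:15]2-[c:13]2[c:10](cc(c[cH:17]2)C)C)C)=O)ccccc1C`. Here N15-C13 joins a pyrazole ring to a dimethylphenyl ring. The pyrazole ring also carries a tert-butyl group, and its side chain runs through an amide and a urea to a methylphenyl ring.

A: Around N15-C13 of case B, C16 bears a nitrogen substituent, N14 is bare, C10 bears a methyl group and C17 bears a hydrogen. Going through the plane brings C16 of case B past C17 and N14 past C10.

B: Last is case C: `Fc1cccc(Cl)c1COC(=O)N[c:21]1[c:18]([n:23]oc1C)-[c:24]1[c:19](ccc[c:20]1[CH3:22])C`. Here C24-C18 joins a dimethylphenyl ring to an isoxazole ring. The isoxazole ring also carries a methyl group and a carbamate arm, and that arm ends in a benzyl group with chlorine and fluorine on its ring.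

A: Around C24-C18 of case C, C19 bears a methyl group, C20 bears a methyl group, N23 is bare and C21 bears a nitrogen substituent. At the saddle point C20 of case C faces N23 and C19 faces C21.

B: How do the barriers rank, and does the axis with methyl groups on both sides of one ring sit highest?

A: Take the geometry first. At the transition state the twist about C7-C4 of case A comes to 0°; it is about 75° in the first minimum and about 75° in the second minimum. The angle between the two ring planes of case B reads 7° at the saddle point, against about 65° in the first minimum and about 60° in the second minimum. At the transition state the twist of one ring against the other of case C comes to 1°; it is about 70° in the first minimum and about 85° in the second minimum.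

B: And the contacts along the way? Where C8 of case A passes C2, H5···H2 closes to 2.02 Å at the saddle point. Where C16 of case B passes C17, N11···H17 closes to 2.22 Å in the transition state. Where C20 of case C passes N23, H22···N23 closes to 2.39 Å at the saddle point.

A: What stands behind those geometries?

B: The potential was built to copy ωB97M-V/def2-TZVPD.

A: Now for the energies, and how do we count them?

B: The measure is gas-phase electronic energy, from the first minimum.

A: On that count, the first entry is a 6.6 kcal/mol barrier for case A.

B: Each barrier comes from one starting conformer only.

A: The others are a saddle point 11.7 kcal/mol above the start for case B and an 18.5 kcal/mol barrier for case C.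

B: And the ends of each path? The end minus the start of case A comes to 0.1 kcal/mol, and the two count as level. The end of case B lies 1.5 kcal/mol above the start. End minus start of case C is 0.3 kcal/mol, too little to call one the lower.

A: Then give me the ranking I asked about.

B: From the lowest barrier to the highest the order is case A, case B, case C.

A: Keep the full drawings beside that order.

B: The molecules differ in more than the groups next to the axis.

A: And what about the route over the top?

B: One way over the top was located for each molecule, and more may exist.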